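`CC(=O)OC[C:1]#[N+:4][CH-:7][C:8](C)=[CH2:3]>>CC(=O)OC[C:1]1=[N:4][CH:7]=[C:8](C)[CH2:3]1`

`COC(=O)c1ccc([C:1]#[N+:4][CH-:7][C:8](C)=[CH2:3])cc1>>COC(=O)c1ccc([C:1]2=[N:4][CH:7]=[C:8](C)[CH2:3]2)cc1`

Read from left to right, both reactions drawn here are of one class: each is a 1,5-electrocyclisation of a C-vinyl nitrile ylide.

The acetoxymethyl member and the 4-(methoxycarbonyl)phenyl member share one five-atom chain: C1 is triply bonded to N4, N4 is singly bonded to C7, C7 is singly bonded to C8, and C8 is doubly bonded to the methylene carbon C3. C7 carries one hydrogen and C8 a methyl group. As drawn, each reactant has a positive formal charge on N4 and a negative formal charge on C7, and is neutral overall.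

The two ends of the chain join: C1-C3 forms, and this new bond closes the ring. No bond is drawn as breaking outright. In the same step C7-C8 rises to a double bond and C8-C3 drops to a single bond, while the triple bond between C1 and N4 is redrawn as a double bond. The formal charges are absent from the drawn products.

The one group that is changed stands on C1, an atom that gains a bond. In the acetoxymethyl member, C1 carries a methylene carbon bonded to the oxygen of an acetate ester. In the 4-(methoxycarbonyl)phenyl member, C1 is bonded directly to a benzene ring, which has a methyl ester at the position opposite C1. Each product is a neutral five-membered ring with N4 as its one nitrogen, C3 as a ring methylene between C1 and C8, and the changed group on C1.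

Gaps of 1.0 kcal/mol or less are left uncalled; the two barriers have one kind of zero: the reactant at its lowest located minimum; both kinds of energy rest on the geometries computed at B3LYP-D3(BJ)/def2-SVP, and the harmonic frequencies are computed there too; the level and the medium stay the same throughout: B3LYP-D3(BJ)/def2-SVP, in the gas phase; 298.15 K and 1 atm, ideal gas, are the conditions of the free energies.

In electronic energy the calculation gives 13.6 kcal/mol for the acetoxymethyl member and 12.6 kcal/mol for the 4-(methoxycarbonyl)phenyl member; with 1.0 kcal/mol between the two, the barriers are too close to call.

The acetoxymethyl member comes to a barrier of 14.7 kcal/mol in free energy, the 4-(methoxycarbonyl)phenyl member to one of 13.4 kcal/mol; between the two lies a gap of 1.3 kcal/mol, the 4-(methoxycarbonyl)phenyl member being the lower.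

The acetoxymethyl member's barrier moves by +1.1 kcal/mol from electronic energy to free energy, the 4-(methoxycarbonyl)phenyl member's by +0.8 kcal/mol; the 4-(methoxycarbonyl)phenyl member's barrier less the acetoxymethyl member's makes a gap of -1.0 kcal/mol before the change and of -1.3 kcal/mol after, a move of 0.3 kcal/mol.

Among 112 counted pairs that 98 reactions of the class form, a single barrier moves by a median of 0.8 kcal/mol, the gap of a pair by a median of 0.4 kcal/mol, signs left aside; eight of ten gaps keep within 1.1 kcal/mol; the order that is called in electronic energy, in 57 pairs, stands in free energy in 43, is turned round in 1 and is too close to call in 13; the count holds this pair too.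

When a further pair of the class is taken up, the gap in electronic energy carries over to free energy as it is, within 1.1 kcal/mol in eight cases of ten; the barriers themselves move at least twice as far: 0.8 kcal/mol in the median against 0.4 kcal/mol; how true the harmonic treatment is lies outside these numbers.

This pair's own move of the gap, 0.3 kcal/mol, lies within the 1.1 kcal/mol of eight in ten; the order of the two is too close to call in electronic energy and called in free energy, with the 4-(methoxycarbonyl)phenyl member the lower.

How often such an estimate holds was counted on some computed cases of the class; for further cases it may hold less often.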